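Start with what the drawing shows. In the alkene `N[CH:4]=[CH2:5]` an amino group sits on C4, while C5 is a bare methylene end. The partner `[CH-:3]=[N+:9]=[CH2:2]` is a chain of three atoms: C3 carries one hydrogen and a formal negative charge, the central N9 carries a formal positive charge, and C2 is a methylene end. The product `N[CH:4]1[CH:3]=[N:9][CH2:2][CH2:5]1` is a ring of five atoms as drawn, with the amino group on a carbon next to the carbon-nitrogen double bond.

Reading the labels across gives the changes. C4-C3 forms and C2-C5 forms, so two new carbon-carbon bonds close the ring. C4-C5 drops to a single bond, and C2-N9 drops to a single bond. At the saddle point the reacting atoms form a ring of five atoms. This saddle point and the minima on both sides of it were optimised at B3LYP-D3(BJ)/def2-SVP in the gas phase; any other level is a single point on those geometries.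

What a bench chemist wants to know next is plain. How high is the climb to this saddle point? How many kilocalories does the number move when the level changes? What does the dispersion term contribute?

Before any energy, the convention: barriers are counted from the separated molecules; unless something else is named they are given in electronic energy, in the gas phase, at B3LYP-D3(BJ)/def2-SVP.

The shifts come ahead of the barriers themselves. For the dispersion term, the calculation finds that at B3LYP-D3(BJ)/def2-SVP, in electronic energy, the D3(BJ) dispersion term lowers the barrier, counted from the separated molecules, by 5.1 kcal/mol. Next comes the change of level: going from B3LYP-D3(BJ)/def2-SVP to ωB97M-V/def2-TZVP//B3LYP-D3(BJ)/def2-SVP, in electronic energy in the gas phase, raises the barrier, counted from the separated molecules, by 2.9 kcal/mol.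

Now the barriers, level by level: on the geometries optimised at B3LYP-D3(BJ)/def2-SVP, the saddle point's and those of the minima on both sides, the barrier in electronic energy above the separated molecules in the gas phase comes to 8.2 kcal/mol at B3LYP-D3(BJ)/def2-SVP, 13.2 kcal/mol at B3LYP/def2-SVP and 11.1 kcal/mol at ωB97M-V/def2-TZVP.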